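Substituents on the drawing, `C[C:7]1(C)[CH:2]=[CH:4][C:1](c2ccc(Br)cc2)=[CH:8][S:9]1>>C[C:7](C)=[CH:2]/[CH:4]=[C:1](/c1ccc(Br)cc1)[CH:8]=[S:9]`: C7 is the saturated ring carbon and carries two methyl groups, C1 carries a para-bromophenyl group, and C2, C4 and C8 carry one hydrogen each. S9 has two bonds, to C7 and to C8.

The step drawn here, read from left to right, is a six-electron ring opening of a 2H-thiopyran, in which the bond from sulfur to the saturated ring carbon breaks, to an open-chain thiocarbonyl compound with a cis middle double bond.

The ring on the left has six members, five carbons and one sulfur. Its two double bonds are C2-C4 and C1-C8, linked through the single bond C4-C1. C2 is bonded to C7 and C8 to S9, which puts the saturated carbon and the sulfur on the two ends of that four-carbon stretch, bonded to each other. The aryl-bearing C1 is an inner carbon of the stretch, next to C8. S9-C7 breaks. C7-C2 rises to a double bond, C2-C4 drops to a single bond, C4-C1 rises to a double bond, C1-C8 drops to a single bond, and S9-C8 rises to a double bond. In `C[C:7](C)=[CH:2]/[CH:4]=[C:1](\[CH:8]=[S:9])c1ccc(Br)cc1` the chain is open: C7 now bears its two methyl groups at one end as a carbon of an alkene, and S9 at the other end is a thiocarbonyl sulfur with C8 as its one neighbour.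

In this class one molecule passes through the saddle point; level, geometries and harmonic frequencies: B3LYP-D3(BJ)/def2-SVP, gas phase; both barriers count from the reactant at its lowest located minimum. The energy that vibrations keep at absolute zero, the zero-point energy, differs between starting point and saddle point: that difference is added to the electronic barrier. This step's barrier: 23.8 kcal/mol in electronic energy, 22.3 kcal/mol with zero-point energy; the correction is -1.5 kcal/mol. 53 steps counted for the class: a median correction of -1.4 kcal/mol, four in five between -1.5 kcal/mol and -1.2 kcal/mol; this step's correction lies at the lower end of that range. A margin of 0.2 kcal/mol around the electronic barrier less 1.4 kcal/mol took in at least four in five of these steps: keep it for a further step. Tried on this step: 23.8 kcal/mol with 1.4 kcal/mol taken off comes to 22.4 kcal/mol; the calculation gives 22.3 kcal/mol: 0.1 kcal/mol off, inside the margin. On the same geometries the more reliable ωB97M-V/def2-TZVP gives this step an electronic barrier of 32.0 kcal/mol.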